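What does this step do to its atoms, `FC(F)(F)[C:5]([CH:1]=[CH2:3])=[CH2:8].O=C[C:9](Br)=[CH2:6]>>O=C[C@:9]1(Br)[CH2:3][CH:1]=[C:5](C(F)(F)F)[CH2:8][CH2:6]1`, and how far apart lie its reaction energies in the two kinds of energy?

The ring in which the bonds change has six atoms, C3, C1, C5, C8, C6 and C9, and on the left of the arrow these atoms are still spread over two molecules. As drawn, from left to right, this step is a Diels-Alder reaction.

One molecule on the left is a diene, with its double bonds at C3-C1 and C5-C8. Its terminal atoms C3 and C8 are methylene ends, and the inner carbon C5 carries the trifluoromethyl group. The other molecule is an aldehyde with a carbon-carbon double bond, C9-C6: C6 is a methylene end, and C9 carries a bromine atom and the formyl group. On the right stands one molecule, a cyclohexene. Two bonds form, C3-C9 and C8-C6, and each joins a carbon of the diene to a carbon of the aldehyde. C3-C1, C5-C8 and C9-C6 each drop to a single bond, and C1-C5 rises to a double bond. No bond is lost outright: every atom of both molecules stands in the product. C9 is a stereocentre on the right, drawn in one configuration.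

The geometries, the harmonic frequencies and the energies all come from one level, B3LYP-D3(BJ)/def2-SVP in the gas phase; both reaction energies are differences between the separate, relaxed molecules of the two sides, product side less reactant side; throughout this class two molecules become one; each species counts as an ideal gas at 1 atm, 298.15 K. A correction of +18.7 kcal/mol leads from this step's reaction energy of -52.1 kcal/mol in electronic energy to -33.4 kcal/mol in free energy. By itself the entropy term is +14.7 kcal/mol: of two molecules' translation and rotation only one molecule's is left in the product; beside the entropy term stands +4.0 kcal/mol of zero-point energy and thermal enthalpy. Over all 22,021 computed steps in which two molecules become one, whatever their class, none larger than 28 non-hydrogen atoms, around a median of +18.1 kcal/mol, four in five of the corrections lie from +16.1 kcal/mol to +19.7 kcal/mol; so a step of no known class is estimated by its electronic reaction energy plus 18.1 kcal/mol, with 2.0 kcal/mol as the margin. The margin is too narrow for some kinds of joining, though, whose correction is only about 15 kcal/mol. Narrowed to this class (4,078 counted steps) the median correction is +18.9 kcal/mol and four in five fall between +17.3 kcal/mol and +19.7 kcal/mol; this step lies inside that range. For a further step of the class: add 18.9 kcal/mol to its electronic reaction energy to obtain the one in free energy; margin 1.6 kcal/mol, as far as that range reaches from the median; both margins are on the correction between the two kinds of energy, neither on the level's own error. On this step the coarser rule gives -34.0 kcal/mol against -33.4 kcal/mol computed: 0.6 kcal/mol apart, inside the coarser rule's margin of 2.0 kcal/mol. With the class's median instead, -52.1 kcal/mol plus 18.9 kcal/mol makes -33.2 kcal/mol, 0.2 kcal/mol away from the computed -33.4 kcal/mol, inside the class's margin of 1.6 kcal/mol; of the two the class's rule lands nearer.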